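Notes to self on the ring opening `N[c:1]1[cH:7][n:3][n:9][nH:8]1>>N[C:1](=[CH:7][N+:3]#[N:9])[NH-:8]`. The forecaster thought first of the ring itself: a five-membered ring with three nitrogens in a row, which it expected to resist being opened. The forecaster reasoned that giving up the stabilization of the cyclic pi system would be the main source of the barrier. It reasoned that the amino group on C1 would help to spread the negative charge developing on N8 (a mistake, since the amino group is a pi donor and cannot delocalize that charge), and that this should bring the barrier down somewhat against a ring without that group. The forecaster judged that the open, charge-separated form should lie above the ring in energy, so the saddle point should be displaced toward the product side. The forecaster pictured the N9-N8 contact there as already stretched well past its length in the ring.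

What the drawings say, before any number. The reactant `N[c:1]1[cH:7][n:3][n:9][nH:8]1` is a ring of five atoms, C1, C7, N3, N9 and N8, with an amino group outside the ring on C1 and a hydrogen on N8. In the product `[N:9]#[N+:3][CH:7]=[C:1]([NH-:8])N` the chain is open: N9-N8 breaks, N8 is drawn with a negative charge and still carries its hydrogen, and N3 is drawn with a positive charge. No hydrogen moves. The reacting atoms at the saddle point are the five ring atoms.

Now the geometry. The calculation gives an N9-N8 distance of 1.36 Å at the reactant end of the path, and then an N9-N8 distance of 2.14 Å at the transition state. The saddle point carries a single imaginary frequency of 257i cm-1, and the path runs in one stage.

For the electronic side a convention is needed: by bond order is meant the Wiberg bond order in the IAO basis, by charge the IAO charge, at B3LYP-D3(BJ)/def2-SVP. The calculation finds N9-N8 with a bond order of 0.36 at the transition state, and N9-N8 stands at 72% of its change in bond order. The other ring bonds at that point: C1-N8 with a bond order of 1.62, C1-C7 with a bond order of 1.13 and N3-N9 with a bond order of 2.14. Where does the charge go? On the nitrogen that keeps the hydrogen the calculation gives a charge of -0.15 e on N8 at the reactant end of the path, and then a charge of -0.47 e on N8 at the transition state. Its former neighbour shows a charge of -0.13 e on N9 at the reactant end of the path, and then a charge of -0.05 e on N9 at the transition state.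

Energies come next, with their convention: the level is ωB97M-V/def2-TZVP//B3LYP-D3(BJ)/def2-SVP in the gas phase and the energies are given in electronic energy, unless something else is named; a barrier is counted from the minimum at the reactant end of the path. For the climb the calculation gives a barrier of 26.7 kcal/mol in electronic energy above the minimum at the reactant end of the path at ωB97M-V/def2-TZVP//B3LYP-D3(BJ)/def2-SVP in the gas phase. For the whole step it gives a reaction energy of 14.3 kcal/mol in electronic energy between the minima at the two ends of the path at ωB97M-V/def2-TZVP//B3LYP-D3(BJ)/def2-SVP in the gas phase.

Verdicts, item by item, for my own calibration. On the energy: the blind forecast of 36.0 kcal/mol for the barrier in electronic energy above the minimum at the reactant end of the path at ωB97M-V/def2-TZVP//B3LYP-D3(BJ)/def2-SVP in the gas phase came out 9.3 kcal/mol too high. On the breaking bond: the blind forecast of 2.00 Å for N9-N8 at the transition state came out 0.14 Å too short, which counts as a hit. On the place of the saddle point along the path: the blind forecast that the transition state would be late holds: the saddle point is late.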